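Notes to self on what "the barrier" means for one saddle point. Start from the drawings. The ylide `C/[N+:1]([CH2-:9])=[CH:7]/C#N` has a methyl group on N1, a cyano group on C7 and only hydrogens on C9. The alkene `CC(C)(C)[CH:2]=[CH2:8]` has a tert-butyl group on C2 and only hydrogens on C8. C7-C8 forms and C9-C2 forms, so a ring closes, and the product `C[N:1]1[CH2:9][C@H:2](C(C)(C)C)[CH2:8][C@@H:7]1C#N` is a five-membered ring. C8-C2 drops to a single bond, and so does N1-C7. The transition state is exo.

The forecaster reasoned that the cyano group would make the ylide a somewhat electron-poor partner, while the alkyl-substituted alkene should be only weakly electron-rich. It reasoned that a charge-separated ylide should still be very reactive. The forecaster expected the tert-butyl group next to C2 to add something to the climb. For the reaction energy, the forecaster argued that trading two pi bonds and separated charges for two sigma bonds in a neutral ring should release a great deal of energy.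

Convention before any number: energies are given in electronic energy at ωB97M-V/def2-TZVP//B3LYP-D3(BJ)/def2-SVP in the gas phase, unless something else is named, and a barrier is counted from the separated molecules. The calculation gives a barrier of 4.4 kcal/mol in electronic energy above the separated molecules at ωB97M-V/def2-TZVP//B3LYP-D3(BJ)/def2-SVP in the gas phase. On the height of the climb: the blind forecast of 13.0 kcal/mol for the barrier in electronic energy above the separated molecules at ωB97M-V/def2-TZVP//B3LYP-D3(BJ)/def2-SVP in the gas phase was 8.6 kcal/mol too high. The overall change comes out as a -64.5 kcal/mol reaction energy in electronic energy between the separate, relaxed molecules of the two sides at ωB97M-V/def2-TZVP//B3LYP-D3(BJ)/def2-SVP in the gas phase. The blind forecast of -54.0 kcal/mol for the reaction energy in electronic energy between the separate, relaxed molecules of the two sides at ωB97M-V/def2-TZVP//B3LYP-D3(BJ)/def2-SVP in the gas phase was 10.5 kcal/mol too high.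

Now the kinds of energy. With zero-point energy the same saddle point has a barrier of 6.1 kcal/mol in electronic energy with zero-point energy above the separated molecules at ωB97M-V/def2-TZVP//B3LYP-D3(BJ)/def2-SVP in the gas phase. The enthalpy version is a barrier of 5.3 kcal/mol in enthalpy above the separated molecules at ωB97M-V/def2-TZVP//B3LYP-D3(BJ)/def2-SVP in the gas phase. Next comes a barrier of 19.6 kcal/mol in free energy (harmonic, 1 atm) above the separated molecules at ωB97M-V/def2-TZVP//B3LYP-D3(BJ)/def2-SVP in the gas phase. Treating the low modes differently leads to a barrier of 19.9 kcal/mol in free energy (low modes after Grimme, 1 atm) above the separated molecules at ωB97M-V/def2-TZVP//B3LYP-D3(BJ)/def2-SVP in the gas phase. The standard state of a free energy for dissolved species is a concentration of one mole per litre for each species, where the gas convention uses a pressure of one atmosphere. In that standard state I get a barrier of 18.0 kcal/mol in free energy (low modes after Grimme, 1 M) above the separated molecules at ωB97M-V/def2-TZVP//B3LYP-D3(BJ)/def2-SVP in the gas phase.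

Then the level of theory: on the geometries optimised at B3LYP-D3(BJ)/def2-SVP, the saddle point's and those of the minima on both sides, the barrier in electronic energy above the separated molecules in the gas phase comes to 1.1 kcal/mol at B3LYP-D3(BJ)/def2-SVP, 4.7 kcal/mol at B3LYP-D3(BJ)/def2-TZVP, 4.7 kcal/mol at M06-2X/def2-TZVP, 0.2 kcal/mol at PBE0-D3(BJ)/def2-SVP and 4.4 kcal/mol at ωB97M-V/def2-TZVP. Against the geometry's own level, in electronic energy in the gas phase, the change from B3LYP-D3(BJ)/def2-SVP to B3LYP-D3(BJ)/def2-TZVP//B3LYP-D3(BJ)/def2-SVP raises the barrier, counted from the separated molecules, by 3.6 kcal/mol. Likewise, in electronic energy in the gas phase, the change from B3LYP-D3(BJ)/def2-SVP to M06-2X/def2-TZVP//B3LYP-D3(BJ)/def2-SVP raises the barrier, counted from the separated molecules, by 3.5 kcal/mol. Staying with the small basis, in electronic energy in the gas phase, the change from B3LYP-D3(BJ)/def2-SVP to PBE0-D3(BJ)/def2-SVP//B3LYP-D3(BJ)/def2-SVP moves the barrier, counted from the separated molecules, by 1.0 kcal/mol, which counts as about the same.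

The medium closes the notes. For toluene, going from the gas phase to a conductor-like polarizable continuum model of toluene at B3LYP-D3(BJ)/def2-SVP, in electronic energy, raises the barrier, counted from the separated molecules, by 1.4 kcal/mol. For acetonitrile, going from the gas phase to a conductor-like polarizable continuum model of acetonitrile at B3LYP-D3(BJ)/def2-SVP, in electronic energy, raises the barrier, counted from the separated molecules, by 2.5 kcal/mol.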